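The labels of `CC(C)(c1ccco1)[C:7]#[CH:2].C1CO[BH:3]O1>>CC(C)(c1ccco1)/[CH:7]=[CH:2]/[B:3]1OCCO1` name the bonds at stake: C2-B3 forms, C7-H3 forms, and B3-H3 breaks. C2-C7 is drawn triple on the left and double on the right. As drawn, from left to right, this step is a hydroboration of an alkyne by a free monomeric borane, boron and hydrogen adding to one side over four centres. The borane `[BH:3]1OCCO1` is a five-membered ring of one boron, two oxygens and two carbons, with one hydrogen on its boron. The alkyne `[CH:2]#[C:7]C(C)(C)c1ccco1` ends in a carbon that bears two methyl groups and a five-membered ring holding one oxygen. As drawn, boron goes to the terminal carbon C2 and H3 goes to C7, the carbon next to that substituted centre.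

How high is the saddle point that links these structures? And what does "the barrier" stand for, given that one saddle point can be quoted in several kinds of energy, at several levels and in several media?

A starting convention is needed. Unless something else is named, an energy here is an electronic energy at ωB97M-V/def2-TZVP on geometries from B3LYP-D3(BJ)/def2-SVP in the gas phase and a barrier is counted from the separated molecules. On that footing the step faces a barrier of 30.6 kcal/mol at ωB97M-V/def2-TZVP//B3LYP-D3(BJ)/def2-SVP in the gas phase, in electronic energy, above the separated molecules.

What happens when the bare electronic energy gives way to the quantities built on it? With zero-point energy the step shows a barrier of 30.6 kcal/mol at ωB97M-V/def2-TZVP//B3LYP-D3(BJ)/def2-SVP in the gas phase, in electronic energy with zero-point energy, above the separated molecules. Enthalpy brings a barrier of 30.2 kcal/mol at ωB97M-V/def2-TZVP//B3LYP-D3(BJ)/def2-SVP in the gas phase, in enthalpy, above the separated molecules. The free energy of activation is the difference in Gibbs free energy between the saddle point and the separated reactants at a chosen temperature and standard state. For free energy, the calculation arrives at a barrier of 43.2 kcal/mol at ωB97M-V/def2-TZVP//B3LYP-D3(BJ)/def2-SVP in the gas phase, in free energy (harmonic, 1 atm), above the separated molecules. Going from electronic energy to free energy (harmonic, 1 atm) at B3LYP-D3(BJ)/def2-SVP in the gas phase raises the barrier, counted from the separated molecules, by 12.6 kcal/mol. The low modes are the next choice. Treated after Grimme, they lead to a barrier of 43.8 kcal/mol at ωB97M-V/def2-TZVP//B3LYP-D3(BJ)/def2-SVP in the gas phase, in free energy (low modes after Grimme, 1 atm), above the separated molecules. The standard state is the final choice in this series. Under the molar standard state, the harmonic treatment leads to a barrier of 41.3 kcal/mol at ωB97M-V/def2-TZVP//B3LYP-D3(BJ)/def2-SVP in the gas phase, in free energy (harmonic, 1 M), above the separated molecules. The Grimme treatment under that standard state leads to a barrier of 41.9 kcal/mol at ωB97M-V/def2-TZVP//B3LYP-D3(BJ)/def2-SVP in the gas phase, in free energy (low modes after Grimme, 1 M), above the separated molecules.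

Now the geometries stay fixed and the method for the energy changes. With the saddle point and the minima on both sides kept as optimised at B3LYP-D3(BJ)/def2-SVP, the barrier in electronic energy above the separated molecules in the gas phase comes to 28.7 kcal/mol at B3LYP-D3(BJ)/def2-SVP, 31.0 kcal/mol at M06-2X/6-311+G(d,p), 28.9 kcal/mol at M06-2X/6-31G(d), 31.2 kcal/mol at ωB97X-D/def2-TZVP and 30.6 kcal/mol at ωB97M-V/def2-TZVP. How does each stand against the level of the geometries? One entry at a time: set against B3LYP-D3(BJ)/def2-SVP, M06-2X/6-31G(d)//B3LYP-D3(BJ)/def2-SVP moves the barrier, counted from the separated molecules, by 0.2 kcal/mol: the two values count as about the same; both barriers are in electronic energy in the gas phase. Next, set against B3LYP-D3(BJ)/def2-SVP, M06-2X/6-311+G(d,p)//B3LYP-D3(BJ)/def2-SVP raises the barrier, counted from the separated molecules, by 2.3 kcal/mol; both barriers are in electronic energy in the gas phase. Finally, set against B3LYP-D3(BJ)/def2-SVP, ωB97X-D/def2-TZVP//B3LYP-D3(BJ)/def2-SVP raises the barrier, counted from the separated molecules, by 2.5 kcal/mol; both barriers are in electronic energy in the gas phase.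

Last come the solvent shifts, for two media with two continuum models each. For the first model of the first medium, the barrier, counted from the separated molecules, moves by 0.0 kcal/mol on the way from the gas phase into a conductor-like polarizable continuum model of acetonitrile, at B3LYP-D3(BJ)/def2-SVP, in electronic energy: the two values count as about the same. With its second model, the barrier, counted from the separated molecules, moves by 0.3 kcal/mol on the way from the gas phase into the SMD (solvation model based on density) continuum model of acetonitrile, at B3LYP-D3(BJ)/def2-SVP, in electronic energy: the two values count as about the same. Turning to the other medium, the barrier, counted from the separated molecules, moves by 0.0 kcal/mol on the way from the gas phase into a conductor-like polarizable continuum model of toluene, at B3LYP-D3(BJ)/def2-SVP, in electronic energy: the two values count as about the same. With its second model, the barrier, counted from the separated molecules, moves by 0.1 kcal/mol on the way from the gas phase into the SMD (solvation model based on density) continuum model of toluene, at B3LYP-D3(BJ)/def2-SVP, in electronic energy: the two values count as about the same.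

Where does the step lead? The path has a reaction energy of -44.5 kcal/mol at ωB97M-V/def2-TZVP//B3LYP-D3(BJ)/def2-SVP in the gas phase, in electronic energy, between the minima at the two ends of the path. It also has a reaction energy of -46.0 kcal/mol at B3LYP-D3(BJ)/def2-SVP in the gas phase, in electronic energy, between the minima at the two ends of the path.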